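Notes to self on a four-centre exchange. The forecaster could see only the drawn structures, the list of bonds that change, the method and the medium; no number of the calculation was in view. The reaction as drawn is `C=[C:7](C[NH:2][CH:4]=O)[O:8]N>>C=[C:7]1C[NH:2]1.N[O:8][CH:4]=O`. The reactant `C=[C:7](C[NH:2][CH:4]=O)[O:8]N` holds a formyl group on N2 and an aminooxy group on C7, with one methylene between N2 and C7. Between the reactant and the products, N2-C7 forms and C4-O8 forms, while C7-O8 breaks and N2-C4 breaks. The four reacting atoms make a ring of four at the saddle point. The products are `C=C1CN1`, a three-membered ring with an exocyclic double bond, and `N[O:8][CH:4]=O`, which holds the formyl group on O8.

Now the reasoning from the structures alone. The forecaster reasoned that the lone pair on N2 is tied up in conjugation with the formyl carbonyl, so that N2 should be a weak nucleophile toward C7. It reasoned that C7 bears an oxygen donor and should resist attack by a nucleophile. The forecaster thought that C7-O8 has some double-bond character and would be hard to break. It reasoned that breaking N2-C4 should cost the amide stabilisation, and that the new linkage on O8 would give back only part of it. The forecaster argued that a four-centre arrangement should give poor orbital overlap. From all this it expected a costly step. The forecaster judged that the small-ring product should make the step endothermic, so that the transition state should be late. It expected both breaking bonds to be well stretched at the saddle point, with the stretch in C7-O8 guessed slightly beyond that in N2-C4.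

Geometry of the saddle point next. The calculation gives N2-C7 at 1.68 Å and C4-O8 at 1.91 Å and C7-O8 at 1.95 Å and N2-C4 at 1.49 Å at the transition state. For the bookkeeping of bond change, bond orders are Wiberg bond orders in the IAO basis and charges are IAO charges, at B3LYP-D3(BJ)/def2-SVP on the data set's geometries. The two breaking bonds differ: the bond order of C7-O8 at the transition state, 0.37, is smaller than that of N2-C4, 0.87. The two forming bonds differ too: the bond order of C4-O8 at the transition state, 0.37, is smaller than that of N2-C7, 0.62. On how far each breaking bond has come: C7-O8 stands at 63% of its change in bond order at the transition state, and N2-C4 stands at 29% of its change in bond order. On the forming pair: N2-C7 stands at 57% of its change in bond order, and C4-O8 stands at 32% of its change in bond order. For the formyl transfer itself, at the transition state, C4-O8 and N2-C4 are about equally far along. Over the whole set, the four forming and breaking bonds have made 45% of their change in bond order on average at the transition state, and the calculation gives a synchronicity of 0.78 at the transition state. The charges around the ring of four come out as a charge of 0.21 e on C7 at the transition state, a charge of -0.40 e on O8 and a charge of 0.32 e on C4. N2 carries a charge of -0.22 e on N2.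

Now the energies, with the convention stated once: what follows is electronic energy at B3LYP-D3/TZVP in the gas phase wherever nothing else is named, with each barrier counted from the reactant as the data set optimised it on its own. The energies are the RGD1 data set's own, at B3LYP-D3/TZVP; the set assigned the saddle point to this reaction with a trained classifier and reports no path followed from it at a DFT level; bond orders and charges are ours, at B3LYP-D3(BJ)/def2-SVP on the data set's geometries. For the forward step the calculation gives a barrier of 91.8 kcal/mol in electronic energy at B3LYP-D3/TZVP in the gas phase (above the reactant as the data set optimised it on its own). The two sides differ by a reaction energy of 47.3 kcal/mol in electronic energy at B3LYP-D3/TZVP in the gas phase (between the molecules of the two sides, each as the data set optimised it on its own). For the way back the calculation gives a 44.5 kcal/mol reverse barrier in electronic energy at B3LYP-D3/TZVP in the gas phase (above the separate products, each as the data set optimised it on its own).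

Verdicts, item by item. On the height of the barrier: the blind forecast of 50.0 kcal/mol for the barrier in electronic energy at B3LYP-D3/TZVP in the gas phase (above the reactant as the data set optimised it on its own) came out 41.8 kcal/mol too low. On where the saddle point sits between the two sides: the blind forecast that the transition state would be late does not hold: the transition state is central. On the bond between C7 and O8: the blind forecast of 1.95 Å for C7-O8 at the transition state came out exactly right, which counts as a hit. On the bond between N2 and C4: the forecast of 1.90 Å for N2-C4 came out 0.41 Å too long.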